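In `FC(F)[C:2]#[N+:6][S-:5].C[C:9](C)=[CH:1]CC#N>>C[C:9]1(C)[C:2](C(F)F)=[N:6][S:5][C@H:1]1CC#N`, the bonds to be made are C2-C9 and S5-C1; no bond is drawn as breaking outright, while C2-N6 passes from triple to double and C9-C1 drops to a single bond. The step drawn here, read from left to right, is a 1,3-dipolar cycloaddition of a nitrile sulfide to an alkene.

The nitrile sulfide is `FC(F)[C:2]#[N+:6][S-:5]`, a chain of three atoms, C2, N6 and S5, with a triple bond between C2 and N6 and a single bond between N6 and S5. N6 carries the formal positive charge and S5 the formal negative charge. C2 bears a difluoromethyl group, whose carbon holds two fluorines and one hydrogen. The alkene is `C[C:9](C)=[CH:1]CC#N`, and its double bond joins C9 and C1. C9 bears two methyl groups and no hydrogen. C1 bears one hydrogen and a cyanomethyl group: one methylene carbon lies between C1 and the cyano group, and no bond of that group stands among the changes. The two ends of the three-atom chain, C2 and S5, are the atoms that meet the alkene: C2 bonds to the carbon with the two methyl groups, S5 to the carbon with the hydrogen. The product `C[C:9]1(C)[C:2](C(F)F)=[N:6][S:5][C@H:1]1CC#N` contains a new five-membered ring of C9, C2, N6, S5 and C1, and it carries no formal charges. In that ring C9 is a quaternary carbon, C2 still bears the difluoromethyl group, and C1 is a stereocentre, drawn with one configuration, that bears the hydrogen and the cyanomethyl group.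

Geometries from B3LYP-D3(BJ)/def2-SVP; on them electronic energies in the gas phase, barriers from the complex of the two partners. The two molecules first bind to a complex that lies 5.4 kcal/mol below them at M06-2X/def2-TZVP; from the separated molecules the saddle point stands at 9.2 kcal/mol: the barriers here count from the complex, where the climb starts. 14.6 kcal/mol at M06-2X/def2-TZVP, 13.7 kcal/mol at ωB97M-V/def2-TZVP: this step's barrier moves by -0.9 kcal/mol between the two. That move has a median of -0.9 kcal/mol in its class (667 steps computed alike) and runs from -1.5 kcal/mol to -0.3 kcal/mol in eight of ten: this step lies inside that span. The barrier at M06-2X/def2-TZVP with the class's median added came within 0.6 kcal/mol of the barrier at ωB97M-V/def2-TZVP in eight of ten or more of these steps: allow for as much on a next step of the class. On this step itself 14.6 kcal/mol with the median added gives 13.7 kcal/mol, 0.0 kcal/mol from the 13.7 kcal/mol at ωB97M-V/def2-TZVP: within that allowance; without the median added the miss is 0.9 kcal/mol; this step is itself among the 667 steps counted.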